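`CO[C:3]1=[CH:2][CH:5]=[CH:7][C@@H:4]1[SiH3:8]>>CO[C@@:3]1([SiH3:8])[CH:2]=[CH:5][CH:7]=[CH:4]1`

`Fc1cccc([C:3]2=[CH:2][CH:5]=[CH:7][C@@H:4]2[SiH3:8])c1>>Fc1cccc([C@@:3]2([SiH3:8])[CH:2]=[CH:5][CH:7]=[CH:4]2)c1`

The two reactions drawn here belong to one class: read from left to right, each is a [1,5]-sigmatropic shift of a silyl group around a cyclopentadiene ring.

The single change between the two structures is the group on C3: a methoxy group, bound through its oxygen, in the methoxy member, and a 3-fluorophenyl group, bound through a ring carbon, in the 3-fluorophenyl member. The rest of the two reactants is alike. Each has a five-membered carbon ring, running C3, C2, C5, C7, C4 and back to C3, with C3-C2 and C5-C7 drawn as double bonds. C4 is the one saturated ring carbon; it carries a hydrogen and the silyl group, whose silicon is Si8. In both members Si8-C3 forms and Si8-C4 breaks. C3-C2 drops to a single bond, and C5-C7 drops to a single bond. C4-C7 rises to a double bond, and C2-C5 rises to a double bond. The varied group stands on C3, the atom that takes on the bond to silicon, and C3 is directly bonded to C4, the atom that gives that bond up. The fluorine of the 3-fluorophenyl member stands on the phenyl ring, not on or next to a reacting atom. The products are again cyclopentadienes: C3 is now the saturated ring carbon, holding both the silyl group and the varied group, and C4 keeps its hydrogen as a carbon of a ring double bond.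

Which barrier is the lower is said only for gaps over 1.0 kcal/mol; for either member a barrier is the height above the reactant at its lowest located minimum; the geometries come from the gas phase for both media; all barriers here are electronic energies from one level, B3LYP-D3(BJ)/def2-SVP.

In the gas phase one finds a barrier of 20.9 kcal/mol for the methoxy member and of 17.1 kcal/mol for the 3-fluorophenyl member; the gap is 3.8 kcal/mol, and the lower barrier is the 3-fluorophenyl member's.

The methoxy member's barrier stands at 20.9 kcal/mol and the 3-fluorophenyl member's at 17.2 kcal/mol in a conductor-like polarizable continuum model of acetonitrile: the two lie 3.7 kcal/mol apart, and the 3-fluorophenyl member has the lower barrier.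

Between the gas phase and the conductor-like model of acetonitrile the two barriers move by 0.0 kcal/mol (the methoxy member) and +0.1 kcal/mol (the 3-fluorophenyl member); the gap, the 3-fluorophenyl member's barrier less the methoxy member's, goes from -3.8 kcal/mol to -3.7 kcal/mol: a move of 0.1 kcal/mol.

Over 132 counted pairs, made of 107 reactions of this class, a barrier's move has a median size of 0.1 kcal/mol, a gap's move one of 0.2 kcal/mol, and eight of ten gaps move by no more than 0.5 kcal/mol; where the gap is called in the gas phase, in 98 pairs, the order holds in the conductor-like model of acetonitrile in 95, turns in none and is too close to call in 3; the count takes in this pair too.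

If a further pair of this class is in question, the gap in the conductor-like model of acetonitrile is estimated as the gap in the gas phase, plus or minus 0.5 kcal/mol in eight cases of ten; a barrier by itself moves by 0.1 kcal/mol in the median, no further than a gap (0.2 kcal/mol); what is counted is what the change of medium does to a pair's gap, not the error of the continuum model.

The gap of this pair moves by 0.1 kcal/mol, which lies within the 0.5 kcal/mol that covers eight cases of ten; and the order stands: the lower barrier is the 3-fluorophenyl member's in the gas phase and in the conductor-like model of acetonitrile.

How often such an estimate holds was counted on some computed cases of the class; for further cases it may hold less often.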